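Look at what the drawing puts around the hydrogen that moves: `C=C/[C:6](OC(C)C)=[CH:4]\[CH:5]=[CH:1]/[CH3:3]`. H3 is one of the three hydrogens on the methyl carbon C3, and C3 is bonded to C1. C1 is double-bonded to C5, C5 is singly bonded to C4, and C4 is double-bonded to C6. C6 holds no hydrogen in this drawing. It carries an isopropoxy group through the ether oxygen, and it carries a vinyl group. Labelling the vinyl carbons as well gives `CC(C)O/[C:6]([CH:2]=[CH2:11])=[CH:4]/[CH:5]=[CH:1]\[CH3:3]`, the same molecule: C2 is bonded to C6, and C11 is the methylene end.

What has to be known at the fork? The first thing is which carbon receives H3. Counting along the carbons with C3 as atom one, C6 is atom five and C11 is atom seven, and the two paths take their names from that count. The one-five hydrogen shift to Z-alkene is drawn as `C=C/[C:6](OC(C)C)=[CH:4]\[CH:5]=[CH:1]/[CH3:3]>>C=C[C@H:6](OC(C)C)/[CH:4]=[CH:5]\[CH:1]=[CH2:3]`. Here H3-C3 breaks and H3-C6 forms, and C6 ends up bearing the former H3, the oxygen, the vinyl group and C4. The one-seven hydrogen shift to EZ-alkenes is drawn as `CC(C)O/[C:6]([CH:2]=[CH2:11])=[CH:4]/[CH:5]=[CH:1]\[CH3:3]>>CC(C)O[C:6](=[CH:2]/[CH3:11])/[CH:4]=[CH:5]\[CH:1]=[CH2:3]`. Here H3-C3 breaks as well and H3-C11 forms, while C6-C2 rises to a double bond and C2-C11 drops to a single bond. Both drawings share these changes: C3-C1 and C5-C4 rise to double bonds, and C1-C5 and C4-C6 drop to single bonds. So the paths share the bond that breaks and differ in the bond that forms.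

A drawing stops there, and several questions stay open. One convention comes in here: bond orders are Wiberg bond orders in the IAO basis, at B3LYP-D3(BJ)/def2-SVP. How long are the two partial bonds to H3 at each transition state? How far has each one come? How high is each barrier from the shared reactant?

Take the one-five hydrogen shift to Z-alkene. Its optimised transition state has lengths of 1.45 Å for H3-C6 and 1.44 Å for H3-C3 at the transition state of the one-five hydrogen shift to Z-alkene path. On the scale of bond orders, H3-C6 has covered 48% of the way to its product bond order, and H3-C3 has covered 53% of the way to its product bond order.

Now the one-seven hydrogen shift to EZ-alkenes, with H3 on its way to C11. The calculation finds lengths of 1.37 Å for H3-C11 and 1.37 Å for H3-C3 at the transition state of the one-seven hydrogen shift to EZ-alkenes path. On the same scale, H3-C11 has covered 48% of the way to its product bond order, and H3-C3 has covered 51% of the way to its product bond order.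

How high are the barriers, then? Energies need a convention of their own: what follows is electronic energy at ωB97M-V/def2-TZVP on geometries from B3LYP-D3(BJ)/def2-SVP in the gas phase, with each barrier counted from the reactant at its lowest located minimum, wherever nothing else is named. The two barriers come as a pair: going from the one-seven hydrogen shift to EZ-alkenes path to the one-five hydrogen shift to Z-alkene path raises the barrier in electronic energy above the reactant at its lowest located minimum at ωB97M-V/def2-TZVP//B3LYP-D3(BJ)/def2-SVP in the gas phase by 13.9 kcal/mol, from 30.1 kcal/mol to 44.0 kcal/mol. Set side by side, the one-seven hydrogen shift to EZ-alkenes path is favoured over the one-five hydrogen shift to Z-alkene path, of the paths computed.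

What of the two products? The reaction energy in electronic energy between the reactant and the product, each at its lowest located minimum at ωB97M-V/def2-TZVP//B3LYP-D3(BJ)/def2-SVP in the gas phase on the one-five hydrogen shift to Z-alkene path, 9.9 kcal/mol, is higher than that on the one-seven hydrogen shift to EZ-alkenes path, 2.7 kcal/mol.

What separates the transition states themselves? The breaking bond is shared, and it is the one to measure across the pair: H3-C3 at the transition state of the one-five hydrogen shift to Z-alkene path, 1.44 Å, is longer than that bond at the transition state of the one-seven hydrogen shift to EZ-alkenes path, 1.37 Å. And its share of change in bond order? The share of its change in bond order that H3-C3 has made at the transition state of the one-seven hydrogen shift to EZ-alkenes path, 51%, and that at the transition state of the one-five hydrogen shift to Z-alkene path, 53%, are about the same. Is the one-seven hydrogen shift to EZ-alkenes balanced between its two bonds to H3? At the transition state of the one-seven hydrogen shift to EZ-alkenes path, H3-C3 and H3-C11 are about equally far along. Where do the saddle points stand along their paths? The transition state is central in both paths.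

A sceptic also asks what the geometry level gives on its own. The barrier in electronic energy above the reactant at its lowest located minimum at B3LYP-D3(BJ)/def2-SVP in the gas phase on the one-five hydrogen shift to Z-alkene path, 42.8 kcal/mol, is higher than that on the one-seven hydrogen shift to EZ-alkenes path, 24.5 kcal/mol.

Does the barrier go along with the H3-C3 distance at the transition state?

In this pair the lower barrier in electronic energy above the reactant at its lowest located minimum at ωB97M-V/def2-TZVP//B3LYP-D3(BJ)/def2-SVP in the gas phase goes with the shorter H3-C3 distance at the transition state.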